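`C/[N:5]=[N+:1](\C)[N-:4]c1ccc(Br)cc1.FC(F)(F)[C:7]#[CH:8]>>C[N:5]1[N:1](C)[N:4](c2ccc(Br)cc2)[C:7](C(F)(F)F)=[CH:8]1`

`C/[N:5]=[N+:1](\C)[N-:4]c1ccccc1.FC(F)(F)[C:7]#[CH:8]>>C[N:5]1[N:1](C)[N:4](c2ccccc2)[C:7](C(F)(F)F)=[CH:8]1`

The pair shown is made of two reactions of a single class: from left to right as drawn, a 1,3-dipolar cycloaddition of an azimine to an alkyne each time.

The 4-bromophenyl member and the phenyl member share one alkyne and the same chain of three nitrogen atoms, N5, N1 and N4, with a methyl group on N5 and another on N1. On the left-hand side of each reaction stand two separate molecules: the azimine, an open chain with a positive formal charge on N1 and a negative formal charge on N4, and the alkyne, whose C7 carries the trifluoromethyl group and whose C8 carries a hydrogen. On the right-hand side of each stands one molecule, a ring of five atoms, N5, N1, N4, C7 and C8, with no formal charges. Two bonds are new there: N5-C8 and N4-C7. N5-N1, drawn double on the left-hand side, drops to a single bond. C8-C7, drawn triple on the left-hand side, is a double bond on the right-hand side. No atom parts from a neighbour it had on the left-hand side.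

The one change from member to member is the group on N4: a phenyl ring in the phenyl member, a 4-bromophenyl ring in the 4-bromophenyl member. On both sides this group stands directly on N4, an atom whose bonds change. Its bromine atom stands further off, at the ring position opposite the carbon bonded to N4.

Lower means further towards the negative; at 1.0 kcal/mol or less apart, two reaction energies are too close to call; gas phase and electronic energy are common to the four reaction energies; the four numbers rest on the structures optimised at B3LYP-D3(BJ)/def2-SVP; a reaction energy is, for both members, the difference between the separate, relaxed molecules of the two sides, left-hand side subtracted from right-hand side. For the reaction energy at B3LYP/def2-SVP the calculation returns -51.2 kcal/mol for the 4-bromophenyl member and -62.9 kcal/mol for the phenyl member; the two differ by 11.7 kcal/mol, with the phenyl member the lower. At B3LYP-D3(BJ)/def2-SVP the 4-bromophenyl member shows a reaction energy of -59.8 kcal/mol, the phenyl member one of -70.8 kcal/mol: the phenyl member is lower in reaction energy by 11.0 kcal/mol. On paper, the phenyl member's reaction forwards and the 4-bromophenyl member's backwards add up to an exchange, whose energy is the phenyl member's reaction energy less the 4-bromophenyl member's. The step from B3LYP/def2-SVP to B3LYP-D3(BJ)/def2-SVP changes the reaction energy of the 4-bromophenyl member by -8.6 kcal/mol and that of the phenyl member by -7.9 kcal/mol; the difference between the two changes by 0.7 kcal/mol, from -11.7 kcal/mol to -11.0 kcal/mol. In this class, where 570 pairs of 377 reactions are counted, one reaction energy shifts by 8.0 kcal/mol and a pair's difference by 0.4 kcal/mol (median sizes); in eight pairs out of ten the difference changes by 0.9 kcal/mol at most; 460 pairs can be ranked at B3LYP/def2-SVP, and at B3LYP-D3(BJ)/def2-SVP the ranking is unchanged in 424, reversed in none and lost, as too close, in 36; this pair was itself counted. For a pair of the class that was not counted, the difference at B3LYP/def2-SVP is kept as the estimate at B3LYP-D3(BJ)/def2-SVP, with 0.9 kcal/mol either way covering eight cases out of ten; the lower member stays the lower in 424 of 460 pairs that can be ranked; for a single reaction energy the median shift is 8.0 kcal/mol, two times the difference's 0.4 kcal/mol or more; agreement between the two settings is counted; the accuracy of either level is a separate matter. Carried over unchanged, this pair's difference would be off by 0.7 kcal/mol, within the 0.9 kcal/mol allowed; at B3LYP/def2-SVP as at B3LYP-D3(BJ)/def2-SVP, the lower reaction energy belongs to the phenyl member.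

How often such an estimate holds was counted on some computed cases of the class; for further cases it may hold less often.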